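Start at the reactant end, with every bond still as drawn on the left. The step: `c1cc[c:9]([O:3]/[CH:2]=[N:4]/C2CC2)cc1>>c1cc[c:9]([N:4](C2CC2)[CH:2]=[O:3])cc1`. Reading the left side atom by atom: a phenyl ring of six carbons is attached through its ring carbon C9 to O3. O3 is bonded to C2, C2 bears one hydrogen and a double bond to N4, and N4 carries a cyclopropyl group, a three-membered ring. The chain runs C9, O3, C2, N4, with the phenyl group at one end and the cyclopropyl group at the other. Reading the right side: C9 is bonded to N4, N4 is also bonded to C2 and to the cyclopropyl group, and C2 bears its hydrogen and a double bond to O3. Neither ring is opened; phenyl and cyclopropyl appear on both sides as drawn.

As drawn, from left to right, this step is a Chapman rearrangement.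

Comparing the two sides, C9-N4 forms and C9-O3 breaks. O3-C2 rises to a double bond and C2-N4 drops to a single bond. C2 is bonded to both O3 and N4 on both sides, and the cyclopropyl group stays on N4. What moves in the drawing is C9 with its ring, from O3 across to N4.

Conventions for these notes: unless something else is named, an energy here is an electronic energy at B3LYP-D3(BJ)/def2-SVP in the gas phase, and a barrier is counted from the minimum at the reactant end of the path. Also, bond orders are Wiberg bond orders in the IAO basis.

Now the path, with C9 as the atom to watch. How far is C9 from N4 and from O3 near the start of the stretch, and where does the energy stand there? 4% of the way along the stretch of the path in which the bonds change the electronic energy at B3LYP-D3(BJ)/def2-SVP in the gas phase lies 20.4 kcal/mol above the minimum at the reactant end of the path; C9-N4 measures 2.26 Å (bond order 0.05), C9-O3 measures 1.43 Å (0.93).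

The atom to watch stays C9. Where does the transition state lie? The transition state is reached at 51% of the stretch of the path in which the bonds change. How high is that point? The calculation finds a barrier of 46.5 kcal/mol in electronic energy above the minimum at the reactant end of the path at B3LYP-D3(BJ)/def2-SVP in the gas phase. Beside it stands a barrier of 45.9 kcal/mol in electronic energy above the minimum at the reactant end of the path at ωB97M-V/def2-TZVP//B3LYP-D3(BJ)/def2-SVP in the gas phase. How far have C9-N4 and C9-O3 moved in bond order at that point? The two forming and breaking bonds have made 49% of their change in bond order at the transition state, on average: by that measure (under 40% early, over 60% late) it is central; where it lies on the way, in per cent of the stretch, is another measure. Along the path the bonds change in one stage.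

Over the top, look again at C9 with N4 and O3: 73% of the way along the stretch of the path in which the bonds change the electronic energy at B3LYP-D3(BJ)/def2-SVP in the gas phase lies 35.2 kcal/mol above the minimum at the reactant end of the path; C9-N4 measures 1.71 Å (bond order 0.78), C9-O3 measures 1.99 Å (0.21). At 73% of that stretch the path is not yet at its end: the energy there lies 49.8 kcal/mol above the minimum at the product end of the path. For the whole step, the calculation arrives at a reaction energy of -14.6 kcal/mol in electronic energy between the minima at the two ends of the path at B3LYP-D3(BJ)/def2-SVP in the gas phase.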